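Student: What exactly is "the barrier" of this step, and how high is it?

Tutor: Start with the structures as drawn: `C[S:3]Cc1ccco1.C=CC[CH2:6][Br:7]>>C=CC[CH2:6][S@+:3](C)Cc1ccco1.[Br-:7]`. S3 carries a methyl group and a methylene that leads to a furan ring. C6 is the end carbon of a four-carbon chain; it bears Br7, and next to it stand a further methylene and then the double bond. S3-C6 forms and C6-Br7 breaks in the same step. S3 ends with three carbon neighbours and a positive charge, and Br7 leaves as bromide.

As drawn, from left to right, this step is a bimolecular alkylation of a sulfide by an alkyl halide to a sulfonium salt.

From the structures alone, one would expect S3 to be about as nucleophilic as the sulfur of a simple dialkyl sulfide. The forecaster reasoned that the furan ring, held off by a methylene, would neither donate strongly to sulfur nor block the approach. The forecaster thought the double bond too remote to stabilise the transition state by conjugation. Bromide should be a good leaving group, and the polar continuum should stabilise its charge. The forecaster reasoned its way from these points to a figure for the barrier. The forecaster concluded that the new S3-C6 bond would outweigh the lost C6-Br7 bond once the solvation of the ions was counted. It expected the step to be downhill.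

Now for the calculation, and one convention to begin with: energies are given in electronic energy at ωB97M-V/def2-TZVP//B3LYP-D3(BJ)/ma-def2-SVP (with p functions on hydrogen) in a conductor-like polarizable continuum model of acetonitrile, unless something else is named, and a barrier is counted from the separated molecules; the geometries were optimised in that medium too. On that footing the saddle point lies at an 18.3 kcal/mol barrier in electronic energy above the separated molecules at ωB97M-V/def2-TZVP//B3LYP-D3(BJ)/ma-def2-SVP (with p functions on hydrogen) in a conductor-like polarizable continuum model of acetonitrile. The blind forecast of 22.0 kcal/mol for the barrier in electronic energy above the separated molecules at ωB97M-V/def2-TZVP//B3LYP-D3(BJ)/ma-def2-SVP (with p functions on hydrogen) in a conductor-like polarizable continuum model of acetonitrile lies 3.7 kcal/mol over the calculated value.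

That is one number for the saddle point, and several others are just as correct. With zero-point energy included, the calculation arrives at an 18.4 kcal/mol barrier in electronic energy with zero-point energy above the separated molecules at ωB97M-V/def2-TZVP//B3LYP-D3(BJ)/ma-def2-SVP (with p functions on hydrogen) in a conductor-like polarizable continuum model of acetonitrile. Enthalpy gives an 18.8 kcal/mol barrier in enthalpy above the separated molecules at ωB97M-V/def2-TZVP//B3LYP-D3(BJ)/ma-def2-SVP (with p functions on hydrogen) in a conductor-like polarizable continuum model of acetonitrile. Free energy in the harmonic treatment comes out as a 29.6 kcal/mol barrier in free energy (harmonic, 1 atm) above the separated molecules at ωB97M-V/def2-TZVP//B3LYP-D3(BJ)/ma-def2-SVP (with p functions on hydrogen) in a conductor-like polarizable continuum model of acetonitrile.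

The treatment of low modes after Grimme places each vibration's entropy between that of a harmonic oscillator and that of a free rotor, closer to the rotor the softer the vibration, while zero-point energy and enthalpy stay harmonic. This treatment brings a 31.4 kcal/mol barrier in free energy (low modes after Grimme, 1 atm) above the separated molecules at ωB97M-V/def2-TZVP//B3LYP-D3(BJ)/ma-def2-SVP (with p functions on hydrogen) in a conductor-like polarizable continuum model of acetonitrile.

The standard state comes next. The harmonic treatment there yields a 27.7 kcal/mol barrier in free energy (harmonic, 1 M) above the separated molecules at ωB97M-V/def2-TZVP//B3LYP-D3(BJ)/ma-def2-SVP (with p functions on hydrogen) in a conductor-like polarizable continuum model of acetonitrile. With the low modes after Grimme, the figure is a 29.5 kcal/mol barrier in free energy (low modes after Grimme, 1 M) above the separated molecules at ωB97M-V/def2-TZVP//B3LYP-D3(BJ)/ma-def2-SVP (with p functions on hydrogen) in a conductor-like polarizable continuum model of acetonitrile.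

Now keep the geometries and vary the level. On the geometries optimised at B3LYP-D3(BJ)/ma-def2-SVP (with p functions on hydrogen), the saddle point's and those of the minima on both sides, the barrier in electronic energy above the separated molecules in a conductor-like polarizable continuum model of acetonitrile comes to 11.3 kcal/mol at B3LYP-D3(BJ)/ma-def2-SVP (with p functions on hydrogen), 12.0 kcal/mol at B3LYP-D3(BJ)/def2-TZVP, 15.5 kcal/mol at PBE0-D3(BJ)/def2-TZVP and 18.3 kcal/mol at ωB97M-V/def2-TZVP.

Where does the step lead? The two sides differ by a reaction energy in electronic energy between the separate, relaxed molecules of the two sides at ωB97M-V/def2-TZVP//B3LYP-D3(BJ)/ma-def2-SVP (with p functions on hydrogen) in a conductor-like polarizable continuum model of acetonitrile that comes to -5.3 kcal/mol. The blind forecast of -4.0 kcal/mol for the reaction energy in electronic energy between the separate, relaxed molecules of the two sides at ωB97M-V/def2-TZVP//B3LYP-D3(BJ)/ma-def2-SVP (with p functions on hydrogen) in a conductor-like polarizable continuum model of acetonitrile lies 1.3 kcal/mol over the calculated value and counts as a hit. The path itself has a reaction energy in electronic energy between the minima at the two ends of the path at ωB97M-V/def2-TZVP//B3LYP-D3(BJ)/ma-def2-SVP (with p functions on hydrogen) in a conductor-like polarizable continuum model of acetonitrile that comes to -7.1 kcal/mol. The geometry's own level has a reaction energy in electronic energy between the minima at the two ends of the path at B3LYP-D3(BJ)/ma-def2-SVP (with p functions on hydrogen) in a conductor-like polarizable continuum model of acetonitrile that comes to -8.3 kcal/mol.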